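Notes to self on the ring opening `C[C@@:5]12CC[C@@H:8]([O:9]1)[CH2:4]2>>C[C:5](CC[CH:8]=[CH2:4])=[O:9]`. Start with what the drawing shows. The reactant `C[C@@:5]12CC[C@@H:8]([O:9]1)[CH2:4]2` is bicyclic. C5 carries a methyl group, the ring oxygen O9, the methylene C4 and one end of a two-carbon chain. C8 carries one hydrogen, O9, C4 and the other end of that chain. C5, O9, C8 and C4 make up an oxetane ring in the drawn molecule, bridged by the two methylene carbons.

The product `C[C:5](CC[CH:8]=[CH2:4])=[O:9]` is an open chain with a methyl ketone at one end and a terminal alkene at the other. To get there, C5-C4 breaks and C8-O9 breaks. In the same step C5-O9 rises to a double bond, giving the carbonyl group, and C4-C8 rises to a double bond, giving the alkene. At the saddle point the reacting atoms form a ring of four atoms.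

The saddle point and the minima on both sides were optimised at B3LYP-D3(BJ)/def2-SVP; each other level below is a single point on those structures.

Questions to carry: how high is the barrier at the level of the geometries, and what does each other level give for it? What does each give for the reaction energy?

Convention, for later reading: unless something else is named, an energy here is an electronic energy at B3LYP-D3(BJ)/def2-SVP in the gas phase, and a barrier is counted from the minimum at the reactant end of the path.

With the geometries' own level, the step has a barrier of 52.6 kcal/mol in electronic energy above the minimum at the reactant end of the path at B3LYP-D3(BJ)/def2-SVP in the gas phase. From end to end of the path there is a reaction energy in electronic energy between the minima at the two ends of the path at B3LYP-D3(BJ)/def2-SVP in the gas phase that comes to -15.6 kcal/mol.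

Next, the level whose name lacks the dispersion term. The single points yield a barrier of 53.0 kcal/mol in electronic energy above the minimum at the reactant end of the path at B3LYP/def2-SVP//B3LYP-D3(BJ)/def2-SVP in the gas phase. As for the shift, set against B3LYP-D3(BJ)/def2-SVP, B3LYP/def2-SVP//B3LYP-D3(BJ)/def2-SVP moves the barrier, counted from the minimum at the reactant end of the path, by 0.4 kcal/mol, which counts as about the same, both in electronic energy in the gas phase. Alongside it stands a reaction energy in electronic energy between the minima at the two ends of the path at B3LYP/def2-SVP//B3LYP-D3(BJ)/def2-SVP in the gas phase that comes to -16.0 kcal/mol.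

Then the third level. Here the calculation finds a barrier of 56.3 kcal/mol in electronic energy above the minimum at the reactant end of the path at ωB97M-V/def2-TZVP//B3LYP-D3(BJ)/def2-SVP in the gas phase. It also has a reaction energy in electronic energy between the minima at the two ends of the path at ωB97M-V/def2-TZVP//B3LYP-D3(BJ)/def2-SVP in the gas phase that comes to -9.7 kcal/mol. For the barrier shift, set against B3LYP-D3(BJ)/def2-SVP, ωB97M-V/def2-TZVP//B3LYP-D3(BJ)/def2-SVP raises the barrier, counted from the minimum at the reactant end of the path, by 3.7 kcal/mol, both in electronic energy in the gas phase.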